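Which bonds change in the step `[H]/[N:9]=[CH:3]\N.C[CH2:6][CH:7](C)[NH2:1]>>[H]/[N:1]=[CH:7]\C.C[CH2:6][CH:3](N)[NH2:9]`, and what is its barrier at two levels of theory beside the rest of its class? Two bonds have to be made, C3-C6 and N9-H1, and two have to be broken, C6-C7 and H1-N1. The steps of its class are taken from two public data sets and computed anew: those in which the same pattern of bonds between the same elements forms, breaks and changes in order. One molecule is formamidine. Its carbon, C3, bears one hydrogen and an amino group and is double-bonded to N9, which carries one hydrogen. The other molecule is sec-butylamine. Its C7 bears one hydrogen, a methyl group, the nitrogen N1 and the ethyl group, which is attached through its methylene carbon C6. N1 carries two hydrogens, and H1 is one of them. C6 bears two hydrogens and a methyl group. Neither molecule carries a formal charge, and neither contains a ring.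

Two things are transferred in this one step. H1 passes from N1 to N9, and the ethyl group passes from C7 to C3. C7-N1 rises to a double bond, and C3-N9 drops to a single bond. At the saddle point the reacting atoms form a ring of six atoms, in the sequence C3, N9, H1, N1, C7, C6: three carbons, two nitrogens and one hydrogen. The amino group on C3, the methyl group on C7 and the methyl group on C6 lie outside that ring, and each stays on its atom. New in the products are an ethyl group on C3, which now bears two amino groups and one hydrogen, and an imine in which C7, with its methyl group and one hydrogen, is double-bonded to N1. On geometries from B3LYP-D3(BJ)/def2-SVP throughout: electronic energies in the gas phase, with barriers from the separated molecules. This step's barrier is 71.1 kcal/mol at B3LYP/def2-SVP and 63.6 kcal/mol at B3LYP-D3(BJ)/def2-SVP: it moves by -7.5 kcal/mol. The class's own record, 88 steps computed alike: a median move of -7.2 kcal/mol, eight of ten from -8.4 kcal/mol to -5.7 kcal/mol: this step lies inside that span. Add the class's median to a barrier at B3LYP/def2-SVP: in eight of ten or more of these steps the sum lay within 1.5 kcal/mol of the barrier at B3LYP-D3(BJ)/def2-SVP; on a next step of the class allow for as much. For this step the sum is 63.9 kcal/mol and the barrier at B3LYP-D3(BJ)/def2-SVP 63.6 kcal/mol: 0.3 kcal/mol apart, within the allowance; with nothing added the two barriers lie 7.5 kcal/mol apart; this step is itself among the 88 steps counted.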